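The bonds to be made and broken, named by their atom labels, can be read from the drawn reaction `N#[C:2]/[CH:7]=[C:8](/N)[NH:3]N>>N[C:8]#[CH:7].N#[C:2][NH:3]N`. The class of this step gathers steps that start from one molecule, drawn from a public data set and recomputed at one level, in each of which, as here, a carbon-nitrogen bond forms, a carbon-carbon bond breaks, a carbon-nitrogen bond breaks and a carbon-carbon double bond becomes a triple bond. Of a structure only the changing bonds, and which of them have an atom in common, decide on membership; 10 non-hydrogen atoms is the largest member's size. The reactant is a neutral, open-chain alkene whose double bond joins C7 and C8. C7 carries one hydrogen and the cyano group, whose carbon is C2. C8 carries an amino group and a hydrazino group attached through N3, and N3 in turn carries one hydrogen and a terminal amino group. As drawn, C2 and N3 stand on the same side of the double bond, with the amino group on C8 opposite C2. In this step one bond forms and two break: N3-C2 forms, while C7-C2 and N3-C8 break. At the saddle point, N3, C2, C7 and C8 form a ring of four atoms. One molecule gives two. In ethynamine, C8-C7 rises to a triple bond, with C8 bearing the amino group and C7 its hydrogen. In cyanohydrazine, the new N3-C2 bond places the cyano group on N3. One level throughout, B3LYP-D3(BJ)/def2-SVP, gas phase, geometries and harmonic frequencies included; in this class one molecule passes through the saddle point; each barrier is taken from the minimum at the reactant end of the path. Vibrations keep half a quantum each even at absolute zero: the zero-point energy; its change on the way to the saddle point goes into the barrier. The electronic barrier of this step, 97.1 kcal/mol, becomes 94.2 kcal/mol with zero-point energy: the correction amounts to -2.9 kcal/mol. Among 50 steps of this class the correction runs from -3.8 kcal/mol to -2.2 kcal/mol in four cases of five, with -2.8 kcal/mol as its median; the step told here lies inside that range. To estimate a further step of this class, take 2.8 kcal/mol off its electronic barrier and expect to be within 1.0 kcal/mol, as for at least four in five counted steps. Here: 97.1 kcal/mol less 2.8 kcal/mol leaves 94.3 kcal/mol, against 94.2 kcal/mol computed: 0.1 kcal/mol apart, inside the margin.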